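What happens in this step, `FC(F)(F)[C:9]1=[CH:2][C@H:4]2O[C@@H:3]1[CH:8]=[CH:7]2>>FC(F)(F)[c:9]1[cH:2][cH:4]o[cH:3]1.[CH:7]#[CH:8]`, and what can I carry from it to a further step of its kind?

Let us start with what sits on and next to the reacting atoms. C3 and C4 each carry one hydrogen and are both bonded to the ring oxygen. C7 and C8 each carry one hydrogen and are joined to one another by a double bond. C9, bonded to C3, bears the trifluoromethyl group, and C2, bonded to C4 and double-bonded to C9, carries one hydrogen.

As drawn, from left to right, this step is a retro-Diels-Alder loss of an alkyne from a 7-oxanorbornadiene to a furan.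

The left side is the single bicyclic molecule `FC(F)(F)[C:9]1=[CH:2][C@@H:4]2[CH:7]=[CH:8][C@H:3]1O2`, in which three links join C3 to C4: the oxygen, the pair C9 and C2, and the pair C8 and C7. The right side holds two molecules. One is the furan `FC(F)(F)[c:9]1[cH:2][cH:4]o[cH:3]1`, a five-membered ring of the oxygen, C3, C9, C2 and C4, with the trifluoromethyl group on C9. The other is acetylene, `[CH:7]#[CH:8]`, built from C7 and C8.

From left to right, C4-C7 breaks and C3-C8 breaks, and no atom takes a new partner. In the furan ring, C4-C2 rises to a double bond, C9-C3 rises to a double bond, and C2-C9 drops to a single bond. In acetylene, C8-C7 rises to a triple bond.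

Both levels are run on one set of geometries, from B3LYP-D3(BJ)/def2-SVP; a reaction energy is the difference between the separate, relaxed molecules of the two sides; the comparison is of electronic energies in the gas phase. This step's reaction energy reads 8.9 kcal/mol at B3LYP/def2-SVP and 14.2 kcal/mol at B3LYP-D3(BJ)/def2-SVP; the shift is +5.3 kcal/mol. Over 242 counted steps of this class, the shift has a median of +7.0 kcal/mol, eight of ten from +5.5 kcal/mol to +10.2 kcal/mol; among those counted, this step lies under that span. For a further step of this class, add 7.0 kcal/mol to the value at B3LYP/def2-SVP, and the result estimates its reaction energy at B3LYP-D3(BJ)/def2-SVP; the margin is 3.2 kcal/mol, as far as that span reaches from the median; the margin tells how well the one level can stand in for the other in this class, not how accurate either is. Applied to this step, the rule turns 8.9 kcal/mol into 15.9 kcal/mol (plus 7.0 kcal/mol), where B3LYP-D3(BJ)/def2-SVP gives 14.2 kcal/mol, 1.7 kcal/mol away, inside the margin; since the margin is the span's longer side, a step beyond the end nearer the median can still lie inside it.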